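`C[C:5](=O)[O:4]/[C:1](C)=[CH:2]\[C:8](c1ncco1)=[O:7]>>C[C:5](=O)[O:7]/[C:8](c1ncco1)=[CH:2]\[C:1](C)=[O:4]`

`C[C:5](=O)[O:4]/[C:1](C)=[CH:2]\[C:8](c1ccoc1)=[O:7]>>C[C:5](=O)[O:7]/[C:8](c1ccoc1)=[CH:2]\[C:1](C)=[O:4]`

Each of the two reactions drawn here, read from left to right, is a 1,5-shift of an acyl group between the two oxygens of an enol ester of a 1,3-dicarbonyl compound.

The single change between the two structures is the ring on C8. The oxazol-2-yl member carries an oxazole ring, bonded to C8 through the ring carbon that lies between the ring oxygen and the ring nitrogen; the 3-furyl member carries a furan ring, bonded to C8 through a ring carbon with no bond to the ring oxygen. Everything else is the same in both. Each starting molecule is an enol ester: an acetyl group with its carbonyl carbon C5 stands on O4, O4 stands on C1, C1 bears a methyl group and a double bond to C2, and C2 is joined to the ketone carbon C8, which holds O7. In the reaction the acetyl group changes oxygens: O7-C5 forms and O4-C5 breaks. Along the chain, C1-O4 rises to a double bond, C2-C1 drops to a single bond, C8-C2 rises to a double bond and O7-C8 drops to a single bond. The ring makes and breaks no bond of its own; it is bonded directly to C8, and C8 is bonded to O7, the oxygen that takes up C5. Each product is again an enol ester, with the acetyl group on O7, the ring on the enol carbon C8, and C1 now a methyl ketone carbon holding O4.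

Two barriers that lie 1.0 kcal/mol or less apart count as too close to call; the energies at both levels rest on the geometries optimised at B3LYP-D3(BJ)/def2-SVP; either member's barrier starts from the reactant at its lowest located minimum; the barriers are told in electronic energy, in the gas phase.

At B3LYP/def2-SVP, the oxazol-2-yl member has a barrier of 13.5 kcal/mol and the 3-furyl member one of 12.2 kcal/mol: the 3-furyl member has the lower one, by 1.3 kcal/mol.

The oxazol-2-yl member's barrier stands at 13.5 kcal/mol and the 3-furyl member's at 12.1 kcal/mol at B3LYP-D3(BJ)/def2-SVP: the two lie 1.4 kcal/mol apart, and the 3-furyl member has the lower barrier.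

Set against B3LYP/def2-SVP, B3LYP-D3(BJ)/def2-SVP moves the oxazol-2-yl member's barrier by 0.0 kcal/mol and the 3-furyl member's by -0.1 kcal/mol: the gap (the 3-furyl member's barrier less the oxazol-2-yl member's) goes from -1.3 kcal/mol to -1.4 kcal/mol and so moves by 0.1 kcal/mol.

For the 311 pairs counted in this class, which 235 reactions make up, a barrier's move has a median size of 0.6 kcal/mol, a gap's move one of 0.2 kcal/mol, and eight of ten gaps move by no more than 1.0 kcal/mol; counted over the 179 pairs whose gap is called at B3LYP/def2-SVP: the same order at B3LYP-D3(BJ)/def2-SVP in 159, the other order in none, too close to call in 20; this pair is among those counted.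

Where a further pair of the class comes in, the gap at B3LYP-D3(BJ)/def2-SVP is usually found within 1.0 kcal/mol of the gap at B3LYP/def2-SVP; a single barrier is another matter: its median move, 0.6 kcal/mol, is at least twice the gap's, 0.2 kcal/mol; these numbers leave aside how near either level comes to the truth.

Here the gap moves by 0.1 kcal/mol and so lies within the 1.0 kcal/mol that eight of ten keep; the pair's order holds: the 3-furyl member has the lower barrier at B3LYP/def2-SVP and at B3LYP-D3(BJ)/def2-SVP.

How often such an estimate holds was counted on some computed cases of the class; for further cases it may hold less often.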